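How high is the barrier for this step, and how much does the number differ from one level of theory to the next?

Start with the bonds that have to be made and broken in `Br[C:7]([CH:5]=[CH2:9])=[CH2:8].O=[N+]([O-])c1ccc(C[CH:4]=[O:2])cc1>>O=[N+]([O-])c1ccc(C[C@@H:4]2[CH2:9][CH:5]=[C:7](Br)[CH2:8][O:2]2)cc1`. C9-C4 is one new bond and C8-O2 is the other; these are the two bonds that form, and as drawn they close a ring of six atoms: O2, C4, C9, C5, C7 and C8. No bond breaks outright. C4-O2 drops to a single bond, C9-C5 drops to a single bond, and C7-C8 drops to a single bond, while C5-C7 rises to a double bond. The bromine stays on C7, and the methylene group carrying the nitrophenyl ring stays on C4.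

As drawn, from left to right, this step is a hetero-Diels-Alder reaction of a diene with a heterodienophile.

The saddle point of this step is exo, and its reacting atoms form a ring of six atoms. That saddle point and the minima on both sides were optimised at B3LYP-D3(BJ)/def2-SVP, and every other level here is a single point on those geometries. Two questions are now open. How high does the saddle point stand at the level of the geometry? And what do the other levels give on the very same structures?

What follows is electronic energy at B3LYP-D3(BJ)/def2-SVP in the gas phase, with each barrier counted from the separated molecules, wherever nothing else is named. For this step, the calculation gives a barrier that comes to 19.4 kcal/mol in electronic energy above the separated molecules at B3LYP-D3(BJ)/def2-SVP in the gas phase. The two sides of the reaction are separated by a reaction energy of -30.1 kcal/mol in electronic energy between the separate, relaxed molecules of the two sides at B3LYP-D3(BJ)/def2-SVP in the gas phase.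

Now take the other levels one at a time, beginning with the one that differs in its basis set alone. What does B3LYP-D3(BJ)/def2-TZVP give? The saddle point stands at a barrier that comes to 23.2 kcal/mol in electronic energy above the separated molecules at B3LYP-D3(BJ)/def2-TZVP//B3LYP-D3(BJ)/def2-SVP in the gas phase. For the two sides there is a reaction energy of -23.0 kcal/mol in electronic energy between the separate, relaxed molecules of the two sides at B3LYP-D3(BJ)/def2-TZVP//B3LYP-D3(BJ)/def2-SVP in the gas phase. From B3LYP-D3(BJ)/def2-SVP to B3LYP-D3(BJ)/def2-TZVP//B3LYP-D3(BJ)/def2-SVP the barrier, counted from the separated molecules, rises by 3.8 kcal/mol; both barriers are in electronic energy in the gas phase.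

Next comes a third basis set, with B3LYP/6-31G(d). This single point yields a barrier that comes to 26.9 kcal/mol in electronic energy above the separated molecules at B3LYP/6-31G(d)//B3LYP-D3(BJ)/def2-SVP in the gas phase. Its figure for the two sides is a reaction energy of -23.7 kcal/mol in electronic energy between the separate, relaxed molecules of the two sides at B3LYP/6-31G(d)//B3LYP-D3(BJ)/def2-SVP in the gas phase. From B3LYP-D3(BJ)/def2-SVP to B3LYP/6-31G(d)//B3LYP-D3(BJ)/def2-SVP the barrier, counted from the separated molecules, rises by 7.5 kcal/mol; both barriers are in electronic energy in the gas phase.

Now return to the basis set of the geometry and put another functional on it, with PBE0-D3(BJ)/def2-SVP. Here the step has a barrier that comes to 17.7 kcal/mol in electronic energy above the separated molecules at PBE0-D3(BJ)/def2-SVP//B3LYP-D3(BJ)/def2-SVP in the gas phase. The two sides stand apart by a reaction energy of -38.5 kcal/mol in electronic energy between the separate, relaxed molecules of the two sides at PBE0-D3(BJ)/def2-SVP//B3LYP-D3(BJ)/def2-SVP in the gas phase. From B3LYP-D3(BJ)/def2-SVP to PBE0-D3(BJ)/def2-SVP//B3LYP-D3(BJ)/def2-SVP the barrier, counted from the separated molecules, falls by 1.7 kcal/mol; both barriers are in electronic energy in the gas phase.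

One level remains, ωB97X-D/def2-TZVP, which pairs a further functional with the basis set of the first single point. On these structures it yields a barrier that comes to 26.0 kcal/mol in electronic energy above the separated molecules at ωB97X-D/def2-TZVP//B3LYP-D3(BJ)/def2-SVP in the gas phase. Between the two sides lies a reaction energy of -29.4 kcal/mol in electronic energy between the separate, relaxed molecules of the two sides at ωB97X-D/def2-TZVP//B3LYP-D3(BJ)/def2-SVP in the gas phase. From B3LYP-D3(BJ)/def2-SVP to ωB97X-D/def2-TZVP//B3LYP-D3(BJ)/def2-SVP the barrier, counted from the separated molecules, rises by 6.6 kcal/mol; both barriers are in electronic energy in the gas phase.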